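Take a look at this reaction, class: `N#C[C@H:8]1[C:7](=O)[CH:3]=[C:2]1C1CC1>>N#C/[CH:8]=[C:2](/C1CC1)[CH:3]=[C:7]=O`. The molecule on the left holds a four-membered ring. C7 bears the carbonyl oxygen. Next to it, C8 bears the cyano group and one hydrogen. C2, the other ring neighbour of C8, bears the cyclopropyl group, and C3 links C2 to C7. What changes? C7-C8 breaks, C7-C3 rises to a double bond, C2-C8 rises to a double bond, and C3-C2 drops to a single bond. As drawn, from left to right, this step is an electrocyclic ring opening of a cyclobutenone to a vinylketene.

What should you expect from the structures alone? The forecaster reasoned that the cyano group should ease the opening and conjugate with the new diene. It thought that the cyclopropyl group would add some conjugation of its own. It argued that forming a ketene would be costly. The forecaster judged that leaving the ring and extending the conjugation would offset much of that cost. It expected the product to lie above the reactant, and it guessed a value for the barrier from the same balance.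

So how high is the climb? What follows is electronic energy at ωB97M-V/def2-TZVP on geometries from B3LYP-D3(BJ)/def2-SVP in the gas phase wherever nothing else is named, with each barrier counted from the reactant at its lowest located minimum. The calculation arrives at a barrier in electronic energy above the reactant at its lowest located minimum at ωB97M-V/def2-TZVP//B3LYP-D3(BJ)/def2-SVP in the gas phase that comes to 23.7 kcal/mol. On the height of this climb, the blind forecast of 27.0 kcal/mol for the barrier in electronic energy above the reactant at its lowest located minimum at ωB97M-V/def2-TZVP//B3LYP-D3(BJ)/def2-SVP in the gas phase was 3.3 kcal/mol too high.

Is that the only number you can call the barrier? Zero-point energy is the energy of vibration that every molecule keeps even at absolute zero. With that term included, you read a barrier in electronic energy with zero-point energy above the reactant at its lowest located minimum at ωB97M-V/def2-TZVP//B3LYP-D3(BJ)/def2-SVP in the gas phase that comes to 22.3 kcal/mol. Enthalpy gives a barrier in enthalpy above the reactant at its lowest located minimum at ωB97M-V/def2-TZVP//B3LYP-D3(BJ)/def2-SVP in the gas phase that comes to 22.2 kcal/mol. Free energy gives a barrier in free energy (harmonic, 1 atm) above the reactant at its lowest located minimum at ωB97M-V/def2-TZVP//B3LYP-D3(BJ)/def2-SVP in the gas phase that comes to 22.8 kcal/mol. Treat the low modes separately and you get a barrier in free energy (low modes after Grimme, 1 atm) above the reactant at its lowest located minimum at ωB97M-V/def2-TZVP//B3LYP-D3(BJ)/def2-SVP in the gas phase that comes to 22.5 kcal/mol. Now change the standard state, and the harmonic treatment gives a barrier in free energy (harmonic, 1 M) above the reactant at its lowest located minimum at ωB97M-V/def2-TZVP//B3LYP-D3(BJ)/def2-SVP in the gas phase that comes to 22.8 kcal/mol. The low-mode treatment then gives a barrier in free energy (low modes after Grimme, 1 M) above the reactant at its lowest located minimum at ωB97M-V/def2-TZVP//B3LYP-D3(BJ)/def2-SVP in the gas phase that comes to 22.5 kcal/mol.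

What if you keep the geometries and change the method? On the geometries optimised at B3LYP-D3(BJ)/def2-SVP, the saddle point's and those of the minima on both sides, the barrier in electronic energy above the reactant at its lowest located minimum in the gas phase comes to 20.8 kcal/mol at B3LYP-D3(BJ)/def2-SVP, 23.3 kcal/mol at M06-2X/6-311+G(d,p), 23.8 kcal/mol at PBE0-D3(BJ)/def2-SVP, 22.1 kcal/mol at PBE0-D3(BJ)/def2-TZVP and 23.7 kcal/mol at ωB97M-V/def2-TZVP. Now set three of these against the geometry's own level. In the first case, in electronic energy in the gas phase, the change from B3LYP-D3(BJ)/def2-SVP to M06-2X/6-311+G(d,p)//B3LYP-D3(BJ)/def2-SVP raises the barrier, counted from the reactant at its lowest located minimum, by 2.5 kcal/mol. In the second, in electronic energy in the gas phase, the change from B3LYP-D3(BJ)/def2-SVP to PBE0-D3(BJ)/def2-SVP//B3LYP-D3(BJ)/def2-SVP raises the barrier, counted from the reactant at its lowest located minimum, by 3.0 kcal/mol. In the third, in electronic energy in the gas phase, the change from B3LYP-D3(BJ)/def2-SVP to PBE0-D3(BJ)/def2-TZVP//B3LYP-D3(BJ)/def2-SVP raises the barrier, counted from the reactant at its lowest located minimum, by 1.3 kcal/mol.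

And a continuum around the molecule? For acetonitrile, going from the gas phase to a conductor-like polarizable continuum model of acetonitrile at B3LYP-D3(BJ)/def2-SVP, in electronic energy, moves the barrier, counted from the reactant at its lowest located minimum, by 0.4 kcal/mol, which counts as about the same, and going from the gas phase to the SMD (solvation model based on density) continuum model of acetonitrile at B3LYP-D3(BJ)/def2-SVP, in electronic energy, moves the barrier, counted from the reactant at its lowest located minimum, by 0.1 kcal/mol, which counts as about the same. For toluene, going from the gas phase to a conductor-like polarizable continuum model of toluene at B3LYP-D3(BJ)/def2-SVP, in electronic energy, moves the barrier, counted from the reactant at its lowest located minimum, by 0.2 kcal/mol, which counts as about the same, and going from the gas phase to the SMD (solvation model based on density) continuum model of toluene at B3LYP-D3(BJ)/def2-SVP, in electronic energy, moves the barrier, counted from the reactant at its lowest located minimum, by 0.3 kcal/mol, which counts as about the same.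

Where does the step lead? The step delivers a reaction energy of -4.3 kcal/mol in electronic energy between the minima at the two ends of the path at ωB97M-V/def2-TZVP//B3LYP-D3(BJ)/def2-SVP in the gas phase. The calculation shows a reaction energy of -7.4 kcal/mol in electronic energy between the minima at the two ends of the path at B3LYP-D3(BJ)/def2-SVP in the gas phase. It also finds a reaction energy of -6.2 kcal/mol in electronic energy between the separate, relaxed molecules of the two sides at ωB97M-V/def2-TZVP//B3LYP-D3(BJ)/def2-SVP in the gas phase. The blind forecast of 3.0 kcal/mol for the reaction energy in electronic energy between the separate, relaxed molecules of the two sides at ωB97M-V/def2-TZVP//B3LYP-D3(BJ)/def2-SVP in the gas phase was 9.2 kcal/mol too high.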